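`CCCN(c1ccncc1)n1cccc1[CH:5]=[O:6].[FeH2:4]<-1<-2(<-[C-]#[O+])<-[P:2](CC[NH:1]1CC[P]2(C(C)C)C(C)C)(C(C)C)C(C)C`

The organic partner is an aldehyde, with C5 and O6 as its carbonyl, attached to an aromatic nitrogen ring that also carries a propyl-substituted amino group, and it is bound beside an iron pincer dihydride in this step: `CCCN(c1ccncc1)n1cccc1[CH:5]=[O:6].[FeH2:4]<-1<-2(<-[C-]#[O+])<-[P:2](CC[NH:1]1CC[P]2(C(C)C)C(C)C)(C(C)C)C(C)C>>CCCN(c1ccncc1)n1cccc1[CH2:5][O-:6].[FeH+:4]<-1<-2(<-[P:2](CC[NH:1]2CC[P]1(C(C)C)C(C)C)(C(C)C)C(C)C)<-[C-]#[O+]`. The two drawn molecules lie together as a single complex at the start. Both energies and geometries stem from a neural network potential named OrbMol v2. In the starting complex Fe4 bears carbon monoxide and an amine pincer with two diisopropylphosphino arms. H4a and H4b are both bonded to Fe4 as hydrides, and N1 is the pincer nitrogen. The step is a hydride transfer from iron to a carbonyl carbon, which gives an ion pair. As the drawing has it, C5-H4b forms while Fe4-H4b breaks. Though it is not drawn, at the end H4b is still held by Fe4 as well. H1 stays on N1, and at the end it holds O6 in an ion pair, and its own move was not followed. This is one step of the cycle, from a complex taken as formed. The complex was taken as a singlet at all three points.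

The forecaster had the structures, the type of step, the method and a remark on the start, and no number. The forecaster reasoned that the hydrides on iron, sitting opposite each other, pushed strongly on one another and left H4b loosely held, while the phosphine arms and the amine kept the metal rich despite the carbon monoxide. It judged that H1 could reach O6, activating the carbonyl and stabilising the developing alkoxide, which made the charge separation far less costly than a bare ion pair. Against this, it reasoned that the electron-rich ring on the aldehyde lowered the electrophilicity of C5 and that addition gave up some delocalisation. It also expected no capture energy along the path, as the starting minimum probably already held the hydrogen bond. The forecaster therefore expected a modest barrier and a mildly uphill step, with a vacant site left on a cationic metal and nothing around the pair in the gas phase to shelter it. It judged the saddle somewhat late in energy, yet reasoned that such hydride transfers retained a short metal contact, with Fe4-H4b stretched only modestly from its usual length.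

No bond lengths are given for the start and the end, as too few were checked. At the saddle point C5-H4b reads 1.62 Å. On C5-H4b at the transition state the forecaster offered 1.70 Å, which is 0.08 Å too long. Fe4-H4b is 1.68 Å at the transition state. On Fe4-H4b at the transition state the forecaster named 1.64 Å, which is 0.04 Å too short. O6···H1 is 1.68 Å at the saddle point, and N1-H1 is 1.04 Å in the transition state. At the saddle point O6-C5 reads 1.25 Å, and Fe4-H4a comes to 1.54 Å at the saddle point. Fe4-N1 measures 2.06 Å at the saddle point, and at the saddle point Fe4-P2 reads 2.22 Å.

OrbMol v2 approximates ωB97M-V/def2-TZVPD, and a small network taught at this level on similar steps corrected the electronic energies. Electronic energies hold no zero-point energy, while a hydrogen moves in this step. Barriers count from the starting form, in gas-phase electronic energy. The computation yields a 7.0 kcal/mol barrier. Only one starting conformer and arrangement of the partners was followed. On the barrier the forecaster offered 11.0 kcal/mol, which is 4.0 kcal/mol too high. The end lies 3.2 kcal/mol above the start, which leaves a barrier that comes to 3.8 kcal/mol for the way back. On end minus start the forecaster gave 6.0 kcal/mol, which is 2.8 kcal/mol too high.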